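Two bonds have to be made in `C=C/[CH:3]=[N+:1](/C)[O-:5].CCO[C:4]#[CH:8]>>C=C[C@H:3]1[N:1](C)[O:5][CH:8]=[C:4]1OCC`: C3-C4 and O5-C8. C3-N1 drops to a single bond, and C4-C8 goes from a triple to a double bond as drawn. The ring of the product has five atoms: C3, N1, O5, C8 and C4. The step drawn here, read from left to right, is a 1,3-dipolar cycloaddition of a nitrone to an alkyne. That much the structures give. What they leave open is a number, and "the barrier" is a loose name for one. How high is the saddle point? Measured in which kind of energy? And from which starting point?

What follows is electronic energy at ωB97M-V/def2-TZVP on geometries from B3LYP-D3(BJ)/def2-SVP in the gas phase wherever nothing else is named, with each barrier counted from the separated molecules. On that footing the climb to the saddle point comes out as a 15.3 kcal/mol barrier in electronic energy above the separated molecules at ωB97M-V/def2-TZVP//B3LYP-D3(BJ)/def2-SVP in the gas phase.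

What has to be known next is what the vibrations do to that figure. With the zero-point term included, the calculation has a 16.2 kcal/mol barrier in electronic energy with zero-point energy above the separated molecules at ωB97M-V/def2-TZVP//B3LYP-D3(BJ)/def2-SVP in the gas phase. The enthalpy of activation is the heat taken up at constant pressure in going from the reactants to the transition state. Its value here is a 15.7 kcal/mol barrier in enthalpy above the separated molecules at ωB97M-V/def2-TZVP//B3LYP-D3(BJ)/def2-SVP in the gas phase. What happens once free energy is taken? With every vibration treated as harmonic, the saddle point stands at a 28.9 kcal/mol barrier in free energy (harmonic, 1 atm) above the separated molecules at ωB97M-V/def2-TZVP//B3LYP-D3(BJ)/def2-SVP in the gas phase. Is that figure safe against the handling of the low modes? Their treatment after Grimme brings a 29.6 kcal/mol barrier in free energy (low modes after Grimme, 1 atm) above the separated molecules at ωB97M-V/def2-TZVP//B3LYP-D3(BJ)/def2-SVP in the gas phase. A standard state also has to be chosen, and both free energies so far belong to one choice. Moving to the other yields a 27.0 kcal/mol barrier in free energy (harmonic, 1 M) above the separated molecules at ωB97M-V/def2-TZVP//B3LYP-D3(BJ)/def2-SVP in the gas phase. The low-mode treatment on that same choice yields a 27.7 kcal/mol barrier in free energy (low modes after Grimme, 1 M) above the separated molecules at ωB97M-V/def2-TZVP//B3LYP-D3(BJ)/def2-SVP in the gas phase.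

Every barrier so far starts from the separated molecules. Is that the right place to start? The two partners also form a complex at the reactant end of the path, and that minimum is a starting point of its own. From the complex, the electronic climb is a 20.0 kcal/mol barrier in electronic energy above the complex of the two partners at ωB97M-V/def2-TZVP//B3LYP-D3(BJ)/def2-SVP in the gas phase. In free energy, from that same complex, the path has a 23.7 kcal/mol barrier in free energy (harmonic, 1 M) above the complex of the two partners at ωB97M-V/def2-TZVP//B3LYP-D3(BJ)/def2-SVP in the gas phase. And how far apart do the two zeros lie? Counted from the complex of the two partners the barrier in electronic energy at B3LYP-D3(BJ)/def2-SVP in the gas phase is 6.1 kcal/mol higher than counted from the separated molecules. The depth of the complex is no sharp number here: in a double-zeta basis close partners borrow each other's basis functions, and that lowers both the complex and the transition state by a few kcal/mol against the separated molecules.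

Where does the step lead? It ends at `C=C[C@@H]1C(OCC)=CON1C`. The step shows a reaction energy in electronic energy between the minima at the two ends of the path at B3LYP-D3(BJ)/def2-SVP in the gas phase that comes to -38.0 kcal/mol. The step has a reaction energy in electronic energy between the minima at the two ends of the path at ωB97M-V/def2-TZVP//B3LYP-D3(BJ)/def2-SVP in the gas phase that comes to -43.1 kcal/mol.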